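`CO[c:8]1o[cH:7][cH:6][cH:2]1.C/[N:5]=[CH:3]/C1CC1`

On seeing the two structures, a forecaster's first thought would be the methoxy group on C8 of the five-membered ring. The step in question is `CO[c:8]1o[cH:7][cH:6][cH:2]1.C/[N:5]=[CH:3]/C1CC1>>CO[C@@:8]12O[C@@H:7]([CH:6]=[CH:2]1)[C@@H:3](C1CC1)[N:5]2C`. As drawn, from left to right, this step is a hetero-Diels-Alder reaction of a diene with a heterodienophile. Partner A is `CO[c:8]1[cH:2][cH:6][cH:7]o1`, which bears C2, C6, C7 and C8, and partner B is `C/[N:5]=[CH:3]/C1CC1`, which bears C3 and N5.

C8 carries the methoxy group and the ring oxygen, and C7 is the other ring carbon bonded to that oxygen. C3 carries the cyclopropyl group and N5 carries the methyl group. Two new bonds form, C7-C3 and C8-N5. C6-C2 rises to a double bond, while C7-C6 and C2-C8 drop to single bonds. C3-N5 also drops to a single bond. The ring oxygen stays bonded to C7 and C8 and ends up as a bridge.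

The forecaster reasoned that the methoxy group would push electron density through the ring and that C7 would become the most nucleophilic site. It argued that C3 would be the electrophilic end of the carbon-nitrogen double bond. The cyclopropyl group should be a mild donor, and the methyl on N5 should offer no activation. The forecaster concluded that partner B would be a weak partner. The forecaster expected C7-C3 to be substantially formed at the transition state and expected C8-N5 to stay clearly longer. The transition state should sit near the middle of the path. The forecaster assumed that the five-membered ring would have to give up its ring stabilisation. It reasoned that joining two weakly matched partners in the gas phase would carry a large entropic cost. All of this should weigh on the free-energy barrier.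

Now to the computed structure. The transition state is the endo form, and its reacting atoms form a ring of six atoms. It has a single imaginary frequency of 517i cm-1, and the path runs in one stage.

The optimised structure has a C7-C3 distance of 1.90 Å at the transition state; the forecast of 2.05 Å for C7-C3 is 0.15 Å longer than the calculated value and counts as a hit. The carbon-nitrogen contact shows a C8-N5 distance of 2.18 Å; the forecast of 2.60 Å for C8-N5 is 0.42 Å longer than the calculated value. For scale, the product carries a C7-C3 distance of 1.57 Å at the product end of the path and a C8-N5 distance of 1.50 Å.

How far have the bonds come? By bond order is meant the Wiberg bond order in the IAO basis, by charge the IAO charge, at B3LYP-D3(BJ)/def2-SVP. The two new bonds show a bond order of 0.56 for C7-C3 at the transition state and a bond order of 0.33 for C8-N5. Inside partner A the calculation has a bond order of 1.60 for C6-C2, a bond order of 1.20 for C7-C6 and a bond order of 1.21 for C2-C8. Partner B shows a bond order of 1.35 for C3-N5. C7-C3 stands at 60% of its change in bond order, and C8-N5 stands at 36% of its change in bond order. On average the two forming bonds stand at 48% of their change in bond order. The blind forecast that the transition state would be central holds: this is a central transition state.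

As for charge, partner A has given up 0.21 e of charge at the transition state, and partner B has taken up 0.21 e of charge at the transition state.

Energies come next. Energies are given in free energy (low modes after Grimme, 1 M) at ωB97M-V/def2-TZVP//B3LYP-D3(BJ)/def2-SVP in the gas phase and a barrier is counted from the separated molecules, unless something else is named. What does it cost to bend the two molecules into place? The 27.2 kcal/mol of electronic energy to distort partner A, the 22.1 kcal/mol of electronic energy to distort partner B and the electronic interaction energy of -23.9 kcal/mol between them add up to the barrier of 25.4 kcal/mol in electronic energy above the separated molecules at B3LYP-D3(BJ)/def2-SVP in the gas phase. For the whole step the calculation has a reaction energy that comes to 9.1 kcal/mol between the separate, relaxed molecules of the two sides, in free energy (low modes after Grimme, 1 M) at ωB97M-V/def2-TZVP//B3LYP-D3(BJ)/def2-SVP in the gas phase. The climb to the transition state comes to a barrier of 41.3 kcal/mol above the separated molecules, in free energy (low modes after Grimme, 1 M) at ωB97M-V/def2-TZVP//B3LYP-D3(BJ)/def2-SVP in the gas phase. The blind forecast of 31.0 kcal/mol for the barrier in free energy (low modes after Grimme, 1 M) above the separated molecules at ωB97M-V/def2-TZVP//B3LYP-D3(BJ)/def2-SVP in the gas phase lies 10.3 kcal/mol under the calculated value.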